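The ethyl member: `C[CH2:1][OH:8].CC[C:5](C(F)(F)F)=[O:9]>>C[CH:1]=[O:8].CC[C@H:5](C(F)(F)F)[OH:9]`

The 1,3-dioxolan-2-yl member: `C[CH2:1][OH:8].FC(F)(F)[C:5](C1OCCO1)=[O:9]>>C[CH:1]=[O:8].FC(F)(F)[C@H:5](C1OCCO1)[OH:9]`

Read from left to right, both reactions drawn here are of one class: each is an uncatalysed transfer of two hydrogens from an alcohol to a carbonyl group.

Same in both: the alcohol is ethanol, with O8 on C1, H1 on C1 and H8 on O8. The partner is a ketone in both, with C5 as the carbonyl carbon, O9 as its oxygen, and a trifluoromethyl group on C5. The bond changes are also shared by both members. H1-C1 breaks and O8-H8 breaks; H1-C5 forms and H8-O9 forms. C1-O8 rises to a double bond, and C5-O9 drops to a single bond.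

The one thing changed is the remaining group on C5. In the ethyl member it is an ethyl group. In the 1,3-dioxolan-2-yl member it is a ring attached through its carbon between two oxygens. That ring has five atoms, three carbons and two oxygens. Either way, the group sits directly on C5, an atom that gains a bond, and none of its own bonds is among those that form or break.

Ethanol ends as acetaldehyde in both. Each ketone ends as a secondary alcohol, with the former H1 on C5 and the former H8 on O9.

No lower barrier is named where the two lie within 1.0 kcal/mol; both media use one set of geometries, optimised in the gas phase; the numbers compared are electronic energies at B3LYP-D3(BJ)/def2-SVP; the zero of both barriers is the separated molecules.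

In the gas phase, the ethyl member has a barrier of 17.5 kcal/mol and the 1,3-dioxolan-2-yl member one of 10.0 kcal/mol; the 1,3-dioxolan-2-yl member's is the lower by 7.5 kcal/mol.

The ethyl member's barrier stands at 18.7 kcal/mol and the 1,3-dioxolan-2-yl member's at 11.4 kcal/mol in a conductor-like polarizable continuum model of toluene; the 1,3-dioxolan-2-yl member's is the lower by 7.3 kcal/mol.

Going from the gas phase to the conductor-like model of toluene, the barrier of the ethyl member moves by +1.2 kcal/mol, that of the 1,3-dioxolan-2-yl member by +1.4 kcal/mol; the 1,3-dioxolan-2-yl member's barrier less the ethyl member's makes a gap of -7.5 kcal/mol before the change and of -7.3 kcal/mol after, a move of 0.2 kcal/mol.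

For the 250 pairs counted in this class, which 226 reactions make up, the same change of medium moves a barrier by 1.4 kcal/mol in the median and a pair's gap by 0.2 kcal/mol, sizes without sign; eight of ten gaps move by 0.5 kcal/mol or less; counted over the 136 pairs whose gap is called in the gas phase: the same order in the conductor-like model of toluene in 121, the other order in none, too close to call in 15; the count takes in this pair too.

If a further pair of this class is in question, the gap in the gas phase carries over to the conductor-like model of toluene as it is, within 0.5 kcal/mol in eight cases of ten; a barrier by itself moves by 1.4 kcal/mol in the median, at least twice as far as a gap (0.2 kcal/mol); none of these numbers says how accurate the continuum model is.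

For this pair the gap's move is 0.2 kcal/mol: within the 0.5 kcal/mol that covers eight cases of ten; the pair's order holds: the 1,3-dioxolan-2-yl member has the lower barrier in the gas phase and in the conductor-like model of toluene.

How often such an estimate holds was counted on some computed cases of the class; for further cases it may hold less often.

B3LYP-D3(BJ)/def2-SVP puts the gas-phase barriers too low: on the same geometries ωB97M-V/def2-TZVP gives 26.6 kcal/mol for the ethyl member and 20.1 kcal/mol for the 1,3-dioxolan-2-yl member.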